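In `CCOC(=O)[C:4]1=[C:2](C(F)(F)F)[C@H:6]2CC[C@@H:8]1[C:3]2=[O:9]` the ester group stands on C4 and the trifluoromethyl group on C2, the two ends of the ring double bond. C6 is bonded to C2 and C8 to C4; these two atoms are the bridgeheads, and both are bonded to the carbonyl carbon C3, which carries O9 and is the one-atom bridge. The reaction as drawn is `CCOC(=O)[C:4]1=[C:2](C(F)(F)F)[C@H:6]2CC[C@@H:8]1[C:3]2=[O:9]>>CCOC(=O)[C:4]1=[CH:8]CC[CH:6]=[C:2]1C(F)(F)F.[C-:3]#[O+:9]`. As drawn, from left to right, this step is a cheletropic loss of carbon monoxide from a cyclic ketone to a diene. Reading across the arrow, C6-C3 breaks and C8-C3 breaks, which frees C3 with O9 as the small product. C6-C2 rises to a double bond, C4-C8 rises to a double bond, C3-O9 rises to a triple bond, and C2-C4 drops to a single bond. The ester and trifluoromethyl groups stay on C4 and C2 in the diene.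

How high does the saddle point of this step lie above the reactant? In which kind of energy is that height counted, and what becomes of the number when the kind of energy or the level of theory is exchanged?

For what follows, energies are given in electronic energy at ωB97M-V/def2-TZVP//B3LYP-D3(BJ)/def2-SVP in the gas phase, unless something else is named, and a barrier is counted from the reactant at its lowest located minimum. On that footing the step faces a barrier in electronic energy above the reactant at its lowest located minimum at ωB97M-V/def2-TZVP//B3LYP-D3(BJ)/def2-SVP in the gas phase that comes to 35.0 kcal/mol. With zero-point energy included, the step shows a barrier in electronic energy with zero-point energy above the reactant at its lowest located minimum at ωB97M-V/def2-TZVP//B3LYP-D3(BJ)/def2-SVP in the gas phase that comes to 32.6 kcal/mol. Going from electronic energy to electronic energy with zero-point energy at B3LYP-D3(BJ)/def2-SVP in the gas phase lowers the barrier, counted from the reactant at its lowest located minimum, by 2.4 kcal/mol. Enthalpy brings a barrier in enthalpy above the reactant at its lowest located minimum at ωB97M-V/def2-TZVP//B3LYP-D3(BJ)/def2-SVP in the gas phase that comes to 33.0 kcal/mol.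

The quantity of activation that enters the rate of a step is the reversible work, at fixed temperature and pressure, of reaching the transition state. In these terms the step has a barrier in free energy (harmonic, 1 atm) above the reactant at its lowest located minimum at ωB97M-V/def2-TZVP//B3LYP-D3(BJ)/def2-SVP in the gas phase that comes to 32.5 kcal/mol. Going from electronic energy to free energy (harmonic, 1 atm) at B3LYP-D3(BJ)/def2-SVP in the gas phase lowers the barrier, counted from the reactant at its lowest located minimum, by 2.5 kcal/mol. The treatment of the low modes brings a barrier in free energy (low modes after Grimme, 1 atm) above the reactant at its lowest located minimum at ωB97M-V/def2-TZVP//B3LYP-D3(BJ)/def2-SVP in the gas phase that comes to 32.4 kcal/mol. With the standard state exchanged as well, the step has a barrier in free energy (low modes after Grimme, 1 M) above the reactant at its lowest located minimum at ωB97M-V/def2-TZVP//B3LYP-D3(BJ)/def2-SVP in the gas phase that comes to 32.4 kcal/mol. The harmonic counterpart is a barrier in free energy (harmonic, 1 M) above the reactant at its lowest located minimum at ωB97M-V/def2-TZVP//B3LYP-D3(BJ)/def2-SVP in the gas phase that comes to 32.5 kcal/mol.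

What remains is the method applied to one and the same set of geometries. Across the four methods, the barrier in electronic energy above the reactant at its lowest located minimum in the gas phase, always with the saddle point and the minima on both sides as optimised at B3LYP-D3(BJ)/def2-SVP, comes to 32.0 kcal/mol at B3LYP-D3(BJ)/def2-SVP, 38.7 kcal/mol at PBE0-D3(BJ)/def2-SVP, 37.8 kcal/mol at ωB97X-D/6-311+G(d,p) and 35.0 kcal/mol at ωB97M-V/def2-TZVP. Two of these can be set against the method of the geometries. For the first of them, in electronic energy in the gas phase, the change from B3LYP-D3(BJ)/def2-SVP to PBE0-D3(BJ)/def2-SVP//B3LYP-D3(BJ)/def2-SVP raises the barrier, counted from the reactant at its lowest located minimum, by 6.7 kcal/mol. For the second, in electronic energy in the gas phase, the change from B3LYP-D3(BJ)/def2-SVP to ωB97X-D/6-311+G(d,p)//B3LYP-D3(BJ)/def2-SVP raises the barrier, counted from the reactant at its lowest located minimum, by 5.8 kcal/mol.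

The path ends at the diene and carbon monoxide. The step carries a reaction energy of 3.1 kcal/mol in electronic energy between the minima at the two ends of the path at ωB97M-V/def2-TZVP//B3LYP-D3(BJ)/def2-SVP in the gas phase. The same path shows a reaction energy of 5.2 kcal/mol in electronic energy between the minima at the two ends of the path at B3LYP-D3(BJ)/def2-SVP in the gas phase.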